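`[c:5]1([c:2]([F:9])ccc[n:10]1)-[c:4]1[c:1](nc2cc(ccc2[cH:8]1)N(C)C)[NH2:6]`

The bond C5-C4 is the axis of the motion, and it joins a pyridine ring to the nitrogen-bearing ring of a quinoline in this molecule: `[c:5]1([c:2]([F:9])ccc[n:10]1)-[c:4]1[c:1](nc2cc(ccc2[cH:8]1)N(C)C)[NH2:6]`. What happens here is a rotation about the bond that joins two aromatic rings, by way of the flat form. The drawing holds two aromatic units. On one side stands a six-membered ring with the nitrogen N10, attached through C5; on the other stands the fused quinoline, attached through C4. The outer benzene ring of the quinoline carries a dimethylamino group, away from the axis. The origin of the energies and coordinates is the neural network potential OrbMol v2. Each unit presents two flanking atoms to the axis: C2 and N10 are bonded to C5, while C1 and C8 are bonded to C4. Around C5-C4, N10 is bare, C2 bears a fluorine, C8 bears a hydrogen and C1 bears an amino group. Two atoms in these groups matter below: H6 on N6 and H8 on C8. In the flat form C2 lines up with C8, and N10 with C1.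

The drawing leaves several questions open. How far does the pyridine ring stand out of the quinoline plane at the start and at the end? How tight do the two contacts become as the rings pass through a common plane? Does the axis bond itself respond? Does the amino group on C1 stay still? What does the passage cost in energy, and do the start and end differ?

The three points along the path answer these in turn, beginning with the angle about the axis. The twist about C5-C4 is about 40° in the starting form, 0° at the top of the barrier and about 40° in the final form. At the top of the barrier the torsion C2-C5-C4-C1 comes to 180°. C5-C4 goes from 1.48 Å in the starting form to 1.49 Å at the top of the barrier and to 1.48 Å in the final form. The angle N10-C5-C4 keeps the value 119° from start to end. The two contacts come next. Where C2 passes C8, F9···H8 closes to 2.01 Å at the top of the barrier. Where N10 passes C1, N10···H6 closes to 1.91 Å at the top of the barrier. A turn about C1-N6 comes with the motion. The potential stands in for ωB97M-V/def2-TZVPD. The path treated here runs from the starting form through the common plane to the final form. Only this passage was computed, not the one that brings C2 past C1. The energies along that path come last. Gas-phase electronic energy is meant, counted from the starting form, where nothing else is named. The path crosses a saddle point 2.5 kcal/mol above the start in electronic energy and carries a free energy barrier of 2.4 kcal/mol at 298 K (Grimme's treatment of low modes). The path was traced from one starting conformer. The end lies at 0.1 kcal/mol in electronic energy against the start, which counts as level. The free energy of the step at 298 K comes to 0.1 kcal/mol.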